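Student: When the nitrile oxide `[O-][N+]#CC1CC1` meets the fluoroalkene `C=C(C)F`, how do I follow the ring closure from one end of the path to the other?

Tutor: Start with what the drawings tell you. With labels, the nitrile oxide is `C1CC1[C:3]#[N+:6][O-:7]`. Its carbon C3 carries a cyclopropyl ring and is drawn with a triple bond to N6, which bears a formal positive charge. N6 is bonded to O7, which bears the formal negative charge. The alkene with labels is `C[C:9](F)=[CH2:2]`. C9 carries both a methyl group and a fluorine atom, while C2 is a plain methylene end.

Now look at the product, `C[C@:9]1(F)[C:3](C2CC2)=[N:6][O:7][CH2:2]1`. A ring of five atoms has appeared in it, made of one oxygen, one nitrogen and three carbons. Two bonds form: C3-C9 is a new bond, and O7-C2 is a new bond. So in this regiochemistry the carbon with the cyclopropyl group is joined to the carbon with fluorine and methyl, and the oxygen goes to the methylene end. In the drawings C3-N6 drops to a double bond, and C9-C2 drops to a single bond. At the transition state the reacting atoms form a ring of five atoms.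

That leaves the open questions. Does the path contain any stopping place? Where on it does the transition state lie? How high is the barrier? How long are the two new bonds on each side of the top?

Two conventions come before any numbers. For the bonds, the charges are IAO charges and the bond orders are of Wiberg's kind, in the IAO basis. For the energies, energies are given in electronic energy at B3LYP-D3(BJ)/def2-SVP in the gas phase, unless something else is named, and a barrier is counted from the complex of the two partners.

On the question of a stopping place, the path runs in one stage.

Now walk along it, and keep your eye on the two gaps that have to close, the carbon-carbon one and the oxygen-carbon one. On the reactant side of the top, 27% into the stretch of the path in which the bonds change, the electronic energy at B3LYP-D3(BJ)/def2-SVP in the gas phase stands at 19.5 kcal/mol above the complex of the two partners; C3-C9 is 2.25 Å long (bond order 0.22), O7-C2 is 2.34 Å long (0.19).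

Where is the top itself? In the calculation, the transition state comes at 34% of the stretch of the path in which the bonds change, and judged by how far the bond changes have come, the transition state is early.

Next, look at the same two distances and their bond orders on the product side of the top. There, 51% into the stretch of the path in which the bonds change, the electronic energy at B3LYP-D3(BJ)/def2-SVP in the gas phase stands at 15.6 kcal/mol above the complex of the two partners; C3-C9 is 1.96 Å long (bond order 0.56), O7-C2 is 2.13 Å long (0.46).

You can also ask of each new bond separately where its own change reaches the midpoint. The computed bond orders say that C3-C9 is half changed at 46% of the stretch of the path in which the bonds change, and that O7-C2 is half changed at 52% of that stretch.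

What remains is the height of the climb. The path's own top corresponds to a barrier in electronic energy above the complex of the two partners at B3LYP-D3(BJ)/def2-SVP in the gas phase that comes to 20.1 kcal/mol. A second energy evaluation on the same geometries yields a barrier in electronic energy above the complex of the two partners at ωB97M-V/def2-TZVP//B3LYP-D3(BJ)/def2-SVP in the gas phase that comes to 22.6 kcal/mol.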